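`COC(=O)[c:11]1[n:5][n:7][cH:6][n:10][n:2]1.C1CC1[C:8]#[CH:9]`

The bonds C11-C9 and C6-C8 have to be made in `COC(=O)[c:11]1[n:5][n:7][cH:6][n:10][n:2]1.C1CC1[C:8]#[CH:9]>>COC(=O)[C@:11]12[N:5]=[N:7][C@H:6]([N:10]=[N:2]1)[C:8](C1CC1)=[CH:9]2`: what changes at which atoms, and how is the barrier of a further step of this class to be estimated? As drawn, from left to right, this step is a Diels-Alder reaction of an azine with an alkyne.

The azine `COC(=O)[c:11]1[n:5][n:7][cH:6][n:10][n:2]1` is a tetrazine, a six-membered ring that runs C11, N5, N7, C6, N10, N2 and back to C11. Its two carbon atoms are each bonded to two ring nitrogen atoms and are separated by a nitrogen pair on either side, N5-N7 on one and N2-N10 on the other. C11 bears a methyl ester group, and C6 bears a hydrogen. The alkyne `[CH:9]#[C:8]C1CC1` has a terminal triple bond, C9-C8: C9 bears a hydrogen, and C8 bears a cyclopropyl group, a three-membered carbon ring.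

C11-C9 joins the ester-bearing ring carbon to the hydrogen-bearing alkyne carbon. C6-C8 joins the ring carbon that bears the hydrogen to the alkyne carbon that bears the cyclopropyl group. In the same step C11-N2, C11-N5, N7-C6 and N10-C6 each drop to a single bond, N2-N10 and N5-N7 each rise to a double bond, and C9-C8 goes from a triple to a double bond. The product `COC(=O)[C@:11]12[CH:9]=[C:8](C3CC3)[C@H:6]([N:7]=[N:5]1)[N:10]=[N:2]2` is a bicyclic cage: C11 and C6 are now bridgeheads, linked by three two-atom bridges, N5-N7, N2-N10 and C9-C8, each holding a double bond. C11 now bears the ester group, N2, N5 and C9; C6 bears its hydrogen, N7, N10 and C8.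

In the steps of this class two molecules meet at the saddle point; either barrier is a height above the separated molecules; energies, harmonic frequencies and geometries are from B3LYP-D3(BJ)/def2-SVP, each gas ideal, 1 atm, 298.15 K. Zero-point energy, thermal enthalpy and entropy all change on the way up; the first two changes, and minus the temperature times the third, make the electronic barrier a free energy of activation. In free energy the barrier of this step reads 23.2 kcal/mol, in electronic energy 9.2 kcal/mol: they differ by the correction, +14.0 kcal/mol. At the saddle point the two partners travel and tumble as one body; the free motion that is lost shows in the entropy term, +13.7 kcal/mol by itself. 182 steps counted for the class: a median correction of +14.5 kcal/mol, four in five between +12.5 kcal/mol and +16.4 kcal/mol; this step's correction lies inside that range. Once 14.5 kcal/mol was added, the electronic barrier came within the margin, 2.0 kcal/mol, of the barrier in free energy in at least four of five counted steps; estimate a further step likewise. For this step the sum is 23.7 kcal/mol, the computed barrier 23.2 kcal/mol: a gap of 0.5 kcal/mol, inside the margin.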